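Let us put on the board what the forecaster could see, and what not. It had the two drawn structures, the list of bonds that change, the chair shape asked for, and the level and medium; it had no number of the calculation at all. The reactant is `C[C@@:3](C1OCCO1)([CH2:9][CH:7]=[CH2:2])[CH:8]=[CH2:4]` and the product is `C/[C:3](C1OCCO1)=[CH:8]/[CH2:4][CH2:2][CH:7]=[CH2:9]`. We trace the chain of six carbons with a finger: C2, C7, C9, C3, C8, C4. C3 is the carbon with four carbon neighbours: a methyl group, the ring carbon of the five-membered cyclic acetal, the allyl arm through C9 and the vinyl arm through C8. In the step as drawn, C2-C4 forms between the two terminal alkene carbons and C9-C3 breaks. C7-C9 rises to a double bond and C3-C8 rises to a double bond. C2-C7 drops to a single bond and C8-C4 drops to a single bond. The reacting atoms form a ring of six atoms, in a chair.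

Now the forecast. The forecaster reasoned that cleaving the bond at the fully substituted carbon would relieve that centre. It reasoned that the product would gain a trisubstituted alkene in place of a monosubstituted one. Both effects, it thought, should make the step clearly exergonic, and they should trim the barrier below that of an unsubstituted diene. The forecaster argued that the acetal group could mildly stabilise partial radical character at C3. From that it expected the breaking bond to have loosened somewhat more than the forming bond would have tightened, so that both partial bonds should be long and the breaking one slightly the longer. The forecaster concluded that the transition state should sit early on the path, since it pictured a strongly exergonic step and expected a breaking bond still short of cleavage.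

We turn to the calculation, and we start with geometry. As a frame for the breaking bond, the optimised reactant has C9-C3 at 1.56 Å at the reactant end of the path. For the new bond, the optimised product has C2-C4 at 1.55 Å at the product end of the path. Between these ends, the path runs in one stage. At the saddle point we find C2-C4 at 2.12 Å at the transition state. On this distance, the forecast of 2.10 Å for C2-C4 came out 0.02 Å too short, which counts as a hit. The other partial bond of the chair appears as C9-C3 at 2.11 Å. The forecast of 2.16 Å for C9-C3 came out 0.05 Å too long, which counts as a hit.

Next we ask how high the saddle point lies. One convention goes on the board beforehand: what follows is free energy (low modes after Grimme, 1 M) at ωB97M-V/def2-TZVP on geometries from B3LYP-D3(BJ)/def2-SVP in the gas phase wherever nothing else is named, with each barrier counted from the minimum at the reactant end of the path. The climb comes out as a 36.8 kcal/mol barrier in free energy (low modes after Grimme, 1 M) above the minimum at the reactant end of the path at ωB97M-V/def2-TZVP//B3LYP-D3(BJ)/def2-SVP in the gas phase. For the height, then, the blind forecast of 31.0 kcal/mol for the barrier in free energy (low modes after Grimme, 1 M) above the minimum at the reactant end of the path at ωB97M-V/def2-TZVP//B3LYP-D3(BJ)/def2-SVP in the gas phase came out 5.8 kcal/mol too low. Across the whole step the calculation finds a -0.9 kcal/mol reaction energy in free energy (low modes after Grimme, 1 M) between the minima at the two ends of the path at ωB97M-V/def2-TZVP//B3LYP-D3(BJ)/def2-SVP in the gas phase. At this level and between these minima, the step is less exergonic than the forecaster expected.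

The remaining question is where on the path the saddle point stands, and for that we look at bond orders. A word on definitions: bond orders are Wiberg bond orders in the IAO basis and charges are IAO charges, at B3LYP-D3(BJ)/def2-SVP. The two partial sigma bonds carry a bond order of 0.44 for C2-C4 at the transition state and a bond order of 0.45 for C9-C3. On the allyl arm we read a bond order of 1.46 for C2-C7 and a bond order of 1.43 for C7-C9. On the vinyl arm there are a bond order of 1.47 for C8-C4 and a bond order of 1.37 for C3-C8. Expressed as progress, C2-C4 stands at 45% of its change in bond order, and C9-C3 stands at 53% of its change in bond order. The two forming and breaking bonds have made 49% of their change in bond order on average. Concerning the position of the transition state, the blind forecast that the transition state would be early does not hold: the saddle point is central.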